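`CC(=O)[C:4]1=[C:9](C)[C@@H:7]2CC[C@H:1]1[C:8]2=[O:6]`

Both reactions share one bicyclic ketone skeleton. In each, the carbonyl carbon C8 bridges C1 and C7, two methylene groups link C1 and C7 on the other side, C4 and C9 are joined by a double bond, and C9 carries a methyl group. For the acetyl member the reaction as drawn is `CC(=O)[C:4]1=[C:9](C)[C@@H:7]2CC[C@H:1]1[C:8]2=[O:6]>>CC(=O)[C:4]1=[CH:1]CC[CH:7]=[C:9]1C.[C-:8]#[O+:6]`. C7-C8 breaks and C1-C8 breaks, and C8 leaves with O6 as carbon monoxide. C7-C9 rises to a double bond, C4-C1 rises to a double bond, C8-O6 rises to a triple bond, and C9-C4 drops to a single bond. What remains is a six-membered ring with two double bonds.

The second reactant, `COC(OC)[C:4]1=[C:9](C)[C@H:7]2CC[C@@H:1]1[C:8]2=[O:6]`, carries a dimethoxymethyl group on C4 in place of the acetyl group, and it reacts in the same way. The group that varies therefore sits on neither end of a breaking bond. Its carbon neighbour C1 is an end of one of them. What does this exchange on C4 do to the barrier? And what happens to the two breaking bonds, the one beside the group's carbon and the one on the methyl side?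

Here the level is ωB97M-V/def2-TZVP//B3LYP-D3(BJ)/def2-SVP in the gas phase, energies are told in electronic energy and a barrier is measured from the reactant at its lowest located minimum, save where something else is named. In the calculation, going from the acetyl member to the dimethoxymethyl member raises the barrier in electronic energy above the reactant at its lowest located minimum at ωB97M-V/def2-TZVP//B3LYP-D3(BJ)/def2-SVP in the gas phase by 1.4 kcal/mol, from 38.7 kcal/mol to 40.1 kcal/mol.

The transition states come next, beginning with the breaking bond at C1, the neighbour of the group's carbon. C1-C8 at the transition state of the acetyl member, 2.04 Å, is shorter than that bond at the transition state of the dimethoxymethyl member, 2.12 Å. The other breaking bond joins C8 to C7, the neighbour of the methyl-bearing C9. C7-C8 at the transition state of the dimethoxymethyl member, 2.11 Å, is shorter than that bond at the transition state of the acetyl member, 2.20 Å.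

Each member's two breaking bonds can now be set side by side. For the acetyl member, C1-C8 at the transition state of the acetyl member, 2.04 Å, is shorter than C7-C8, 2.20 Å. For the dimethoxymethyl member, C7-C8 at the transition state of the dimethoxymethyl member, 2.11 Å, and C1-C8, 2.12 Å, are about the same, and at the transition state of the dimethoxymethyl member, C7-C8 and C1-C8 are about equally far along.

By bond order is meant the Wiberg bond order in the IAO basis, at B3LYP-D3(BJ)/def2-SVP. How evenly do the two bonds change in each member? The synchronicity at the transition state of the dimethoxymethyl member, 1.00, is larger than that at the transition state of the acetyl member, 0.91. How far have they come on average? The mean share of their change in bond order that the two breaking bonds have made at the transition state of the acetyl member, 59%, and that at the transition state of the dimethoxymethyl member, 58%, are about the same, and the transition state is central in both members.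

Where does each reaction end? The separated products give the answer, and the reaction energy in electronic energy between the separate, relaxed molecules of the two sides at ωB97M-V/def2-TZVP//B3LYP-D3(BJ)/def2-SVP in the gas phase for the acetyl member, 10.4 kcal/mol, and that for the dimethoxymethyl member, 9.4 kcal/mol, are about the same. A second look at the barriers comes from the geometry optimisation itself, where the barrier in electronic energy above the reactant at its lowest located minimum at B3LYP-D3(BJ)/def2-SVP in the gas phase for the acetyl member, 35.8 kcal/mol, and that for the dimethoxymethyl member, 35.7 kcal/mol, are about the same.

Does the C1-C8 distance at the transition state go along with the barrier here?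

In this pair the lower barrier in electronic energy above the reactant at its lowest located minimum at ωB97M-V/def2-TZVP//B3LYP-D3(BJ)/def2-SVP in the gas phase goes with the shorter C1-C8 distance at the transition state.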